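I start with the ring in which the bonds change, and I read it from the step as drawn: `C=CC[N:4]=[N+:9]=[N-:2].C/[CH:1]=[CH:3]\[N+](=O)[O-]>>C=CC[N:4]1[N:9]=[N:2][C@@H:1](C)[C@H:3]1[N+](=O)[O-]`. At the saddle point the reacting atoms form a ring of five atoms: N4, N9, N2, C1 and C3. The step drawn here, read from left to right, is a 1,3-dipolar cycloaddition of an azide to an alkene.

Now the structures. The azide has N4 at the end that carries the carbon chain with its terminal alkene, and N2 at the free end. In the other molecule, C1 carries the methyl group and C3 carries the nitro group. I pair the ends as drawn: N4-C3 forms, and N2-C1 forms. That makes two new bonds and a new ring in the product. C3-C1 drops to a single bond. N4-N9 drops to a single bond.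

Next I fix the geometries. The saddle point and the minima on both sides were optimised at B3LYP-D3(BJ)/def2-SVP. Every other level here is a single point on those geometries. Two questions are open. How high is the barrier at each level? How far does each level stand from the geometry's own?

I settle the convention now: read every energy as electronic energy at B3LYP-D3(BJ)/def2-SVP in the gas phase unless the sentence names something else, and every barrier as measured from the separated molecules.

The geometry's own level comes first. For the step, the calculation gives a barrier in electronic energy above the separated molecules at B3LYP-D3(BJ)/def2-SVP in the gas phase that comes to 12.0 kcal/mol. Across the whole step I get a reaction energy of -32.4 kcal/mol in electronic energy between the separate, relaxed molecules of the two sides at B3LYP-D3(BJ)/def2-SVP in the gas phase.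

I turn to the next single point. On the way to the saddle point I now have a barrier in electronic energy above the separated molecules at M06-2X/6-31G(d)//B3LYP-D3(BJ)/def2-SVP in the gas phase that comes to 15.2 kcal/mol. The whole step comes out with a reaction energy of -39.7 kcal/mol in electronic energy between the separate, relaxed molecules of the two sides at M06-2X/6-31G(d)//B3LYP-D3(BJ)/def2-SVP in the gas phase. I write down the shift: with B3LYP-D3(BJ)/def2-SVP as the reference, M06-2X/6-31G(d)//B3LYP-D3(BJ)/def2-SVP gives a barrier, counted from the separated molecules, that is 3.2 kcal/mol higher, in electronic energy in the gas phase.

I take the last single point. Here the saddle point stands at a barrier in electronic energy above the separated molecules at ωB97X-D/6-311+G(d,p)//B3LYP-D3(BJ)/def2-SVP in the gas phase that comes to 18.8 kcal/mol. For the whole step I note a reaction energy of -36.3 kcal/mol in electronic energy between the separate, relaxed molecules of the two sides at ωB97X-D/6-311+G(d,p)//B3LYP-D3(BJ)/def2-SVP in the gas phase. I write down this shift too: with B3LYP-D3(BJ)/def2-SVP as the reference, ωB97X-D/6-311+G(d,p)//B3LYP-D3(BJ)/def2-SVP gives a barrier, counted from the separated molecules, that is 6.8 kcal/mol higher, in electronic energy in the gas phase.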